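`CS(=O)(=O)NC(=O)c1ccc(OCc2ccc(Cl)cc2)c(N(C[CH:3]=[CH2:4])C(=O)c2ccccc2)[c:7]1`

The radical carbon C7 sits in the substituted ring, between the ring carbon that carries the nitrogen and the ring carbon that carries the carbonyl of the methanesulfonyl amide group. That nitrogen also bears a benzoyl group and the allyl group, whose alkene carbons are C3 and the terminal methylene C4. A chlorobenzyloxy group stands next to the nitrogen-bearing carbon. The reaction as drawn is `CS(=O)(=O)NC(=O)c1ccc(OCc2ccc(Cl)cc2)c(N(C[CH:3]=[CH2:4])C(=O)c2ccccc2)[c:7]1>>CS(=O)(=O)NC(=O)c1ccc(OCc2ccc(Cl)cc2)c2[c:7]1[CH2:4][CH:3]CN2C(=O)c1ccccc1`.

Which bonds change? One bond forms, C4-C7, and C4-C3 becomes single. In the product the unpaired electron sits on C3, inside the new ring. The drawing shows an attack of an aryl radical on an allyl group that closes a six-membered ring.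

What might the structures promise? The forecaster reasoned that the aryl radical would be very reactive. It expected the new carbon-carbon bond to be much stronger than the alkene pi bond it replaces. The forecaster expected an early transition state, so the forming C4-C7 bond should be long there. It reasoned that attack at an open terminal methylene would be cheap without a tether. The forecaster thought the short chain through nitrogen would add to that cost, and it expected the freezing of the allyl rotors to add a further free-energy charge.

How long are the key bonds at the transition state? The calculation shows C4-C7 of length 2.42 Å in the transition state, beside C4-C3 of length 1.34 Å in the transition structure. For the alkene bond, the reactant offers a C4-C3 distance of 1.32 Å at the reactant end of the path. The new ring closes with C4-C7 of length 1.51 Å in the path's last minimum and a C4-C3 distance of 1.49 Å at the product end. The blind forecast of 2.30 Å for C4-C7 in the transition state ended up 0.12 Å too short.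

How high is the climb? Gas-phase free energy (low modes treated after Grimme, at 298 K and 1 atm) is meant, measured from the minimum at the start of the path. Behind both energies and geometries stands the neural network potential OrbMol v2. This step has a barrier of 1.7 kcal/mol. The blind guess of 9.0 kcal/mol for the barrier ended up 7.3 kcal/mol too high. A single starting conformer lies behind the barrier.

Where does the step finish? The reaction as drawn carries a -39.3 kcal/mol reaction energy, between the two end minima. The potential aims to copy ωB97M-V in def2-TZVPD.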